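The ester on the left of `COC[C@H:8]([CH3:1])[O:7][CH:3]=[O:4]>>COC[CH:8]=[CH2:1].[O:7]=[CH:3][OH:4]` carries, at its stereocentre C8, one hydrogen, a methoxymethyl group, the methyl carbon C1 and the ester oxygen O7. The step drawn here, read from left to right, is an ester pyrolysis (syn elimination of an acid from a carboxylic or carbonic ester).

What does the acid part of the ester hold? O7 links C8 to the formyl carbon C3, and C3 bears one hydrogen and the doubly bonded oxygen O4. The ester is therefore a formate, and O4 stands two bonds away from O7, with C3 between them.

Which hydrogen changes partners? C1 bears three hydrogens, and the one that leaves carbon is called H1 here. H1-C1 breaks and H1-O4 forms, so a hydrogen of the methyl group ends up on the doubly bonded oxygen of the ester. The other two hydrogens on C1 stay where they are drawn.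

What separates the two products? C8-O7 breaks. This is the one bond that links the methoxymethyl-bearing carbon chain to the formyl unit, so two bonds break and one forms in this step.

What is new in the products? C1-C8 rises to a double bond, which makes C1 a methylene end and leaves C8 with one hydrogen and the methoxymethyl group, and C8 is a stereocentre no longer. O7-C3 rises to a double bond and C3-O4 drops to a single bond, which gives formic acid, with the former H1 on O4.

Which atoms take part? H1, C1, C8, O7, C3 and O4 are the reacting atoms, and at the saddle point they form a ring of six atoms.

In this class one molecule passes through the saddle point; level, geometries and harmonic frequencies: B3LYP-D3(BJ)/def2-SVP, gas phase; both barriers count from the reactant at its lowest located minimum. Zero-point energy is what a molecule's vibrations keep at absolute zero; a barrier takes in its change from starting point to saddle point. This reaction's barrier: 45.3 kcal/mol in electronic energy, 40.8 kcal/mol with zero-point energy; the correction is -4.5 kcal/mol. 208 reactions counted for the class: a median correction of -4.7 kcal/mol, four in five between -5.1 kcal/mol and -4.2 kcal/mol. A margin of 0.5 kcal/mol around the electronic barrier less 4.7 kcal/mol took in at least four in five of these reactions: keep it for a further reaction. 45.3 kcal/mol less 4.7 kcal/mol leaves 40.6 kcal/mol; computed: 40.8 kcal/mol; the gap, 0.2 kcal/mol, lies inside the margin.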